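The bonds that have to be made and broken are read from the reaction as drawn, `C[C:7](=O)[CH:1](C)[NH:6][NH:9]C>>C/[N:9]=[NH+:6]/[CH-:1]C.C[CH:7]=O`. In this step a carbon-hydrogen bond forms, a carbon-carbon bond breaks, a hydrogen-nitrogen bond breaks and a nitrogen-nitrogen single bond becomes a double bond; the steps of its class, steps that start from one molecule, taken from a public data set and computed anew, all share this pattern of bonds between the same elements. In the steps of one class the same bonds change and the same ones share an atom; the members have at most 10 non-hydrogen atoms. C7-H9 has to form, while C1-C7 and N9-H9 have to break, and this hands H9 from N9 to C7. The reactant is a single open-chain molecule, a ketone whose carbonyl carbon C7 carries a methyl group and is joined to C1. C1 bears a methyl group and one hydrogen, and it is also joined to N6, the inner nitrogen of a hydrazine chain. N6 carries one hydrogen of its own; N9, the outer nitrogen, carries a methyl group and H9. At the saddle point the reacting atoms C1, N6, N9, H9 and C7 make up a ring of five atoms. The one molecule gives two products. One is acetaldehyde, in which C7 now bears the former H9 as its aldehyde hydrogen. The other is a chain that is neutral overall and carries two formal charges: N6-N9 rises to a double bond, N9 bears no hydrogen, N6 bears a formal positive charge, and C1 bears a formal negative charge. Geometries from B3LYP-D3(BJ)/def2-SVP; on them electronic energies in the gas phase, barriers from the minimum at the reactant end of the path. From B3LYP/def2-SVP to B3LYP-D3(BJ)/def2-SVP this step's barrier goes from 56.4 kcal/mol to 55.6 kcal/mol: by -0.8 kcal/mol. For that change the class's median is -0.4 kcal/mol over 57 steps computed alike; eight of ten lie between -0.9 kcal/mol and +0.3 kcal/mol; this step lies inside that span. In the median the class hardly moves, by -0.4 kcal/mol: what matters is the allowance; what carries over to a next step computed alike is the barrier at B3LYP/def2-SVP plus the class's median, with an allowance of 0.7 kcal/mol, as an estimate of the barrier at B3LYP-D3(BJ)/def2-SVP: it held in eight of ten or more of these steps. This step's own two misses: 0.8 kcal/mol with nothing added, 0.4 kcal/mol with the median added (56.0 kcal/mol against 55.6 kcal/mol); the second is within the allowance. This step is one of the 57 steps counted. This step's barrier is better taken from ωB97M-V/def2-TZVP, which on the same geometries gives 64.9 kcal/mol.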